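Bonds to make and break in `c1ccc([CH:8]=[N+:4]=[N-:3])cc1.FC(F)[C:5]#[CH:9]>>FC(F)[C:5]1=[CH:9][N:3]=[N:4][C@H:8]1c1ccccc1`: C8-C5 and N3-C9 are new on the product side, and no pair of atoms bonded on the left comes apart. The step drawn here, read from left to right, is a 1,3-dipolar cycloaddition of a diazo compound to an alkyne.

Left side, two molecules. `[N-:3]=[N+:4]=[CH:8]c1ccccc1` is the diazo compound: a three-atom chain C8, N4, N3 on a phenyl ring, which sits at C8, with a double bond C8-N4, a formal plus charge on N4 and a formal minus charge on the end atom N3. `[CH:9]#[C:5]C(F)F` is the alkyne: C5 and C9 share the triple bond, C9 is the terminal carbon with its hydrogen, and C5 carries the difluoromethyl group.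

Right side, one molecule: `FC(F)[C:5]1=[CH:9][N:3]=[N:4][C@H:8]1c1ccccc1`, a ring of five atoms made up of C5, C9, N3, N4 and C8. The drawing pairs the phenyl-bearing C8 with the difluoromethyl-bearing C5, and N3 with the hydrogen-bearing C9. C8-N4 drops to a single bond, and C5-C9 drops to a double bond. Both formal charges are gone, with N3 and N4 neutral as drawn. C8 is drawn as a stereocentre, with one configuration specified.

Both reaction energies are taken between the separate, relaxed molecules of the two sides, the reactant side's energy being taken off the product side's; the level is B3LYP-D3(BJ)/def2-SVP in the gas phase, for geometries and harmonic frequencies too; in this class two molecules become one. The correction of this step is +4.5 kcal/mol: its reaction energy is -54.0 kcal/mol in electronic energy and -49.5 kcal/mol with zero-point energy. The correction is a change in zero-point energy, the energy that every vibration keeps even at absolute zero: where two molecules join, part of their translation and rotation turns into new vibrations, which add to the product side's zero-point energy. For the 22,029 computed steps of whatever class in which two molecules become one, the largest with 28 non-hydrogen atoms, around a median of +4.5 kcal/mol, four in five of the corrections lie from +3.4 kcal/mol to +5.6 kcal/mol; without a class to go by, the estimate is the electronic reaction energy plus 4.5 kcal/mol, give or take 1.1 kcal/mol. That count is mostly of cycloadditions, though, and a whole class of any kind can lie outside its margin. The 479 steps counted for this class have their median correction at +4.5 kcal/mol, and four in five of the corrections lie between +3.7 kcal/mol and +5.4 kcal/mol; this step lies inside that range. For a further step of the class: add 4.5 kcal/mol to its electronic reaction energy to obtain the one with zero-point energy; margin 0.9 kcal/mol, as far as that range reaches from the median; what the margin covers is the correction's spread, not the error of a reaction energy. On this step the rule by the count of molecules gives -49.5 kcal/mol, which is the computed value to the tenth. With the class's median, -54.0 kcal/mol plus 4.5 kcal/mol, the estimate for this step, -49.5 kcal/mol, meets the computed value to the tenth; the two estimates are equally close.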